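`c1ccc([CH:8]=[N+:5]=[N-:3])cc1.C1CC1[C:4]#[CH:9]>>c1ccc([C@H:8]2[N:5]=[N:3][CH:9]=[C:4]2C2CC2)cc1`

`CN(C)C(=O)[CH:8]=[N+:5]=[N-:3].C1CC1[C:4]#[CH:9]>>CN(C)C(=O)[C@H:8]1[N:5]=[N:3][CH:9]=[C:4]1C1CC1`

As drawn, from left to right, either reaction is a 1,3-dipolar cycloaddition of a diazo compound to an alkyne.

The single change between the two structures lies on C8, the diazo carbon, an atom that gains a bond in the reaction: the phenyl member carries a phenyl ring there, bonded directly through a ring carbon, and the dimethylcarbamoyl member carries a carbonyl group whose carbon is also bonded to a dimethylamino nitrogen. Everything else in the drawings is common to both. C8 also holds a hydrogen and is doubly bonded to N5, the central nitrogen of the diazo unit, which bears the positive formal charge; N3, the terminal nitrogen, bears the negative one. The partner in both members is the same terminal alkyne: C4 carries a cyclopropyl ring and C9 carries a hydrogen. Two bonds form, C8-C4 and N3-C9, and no bond breaks outright. C8-N5 drops to a single bond, and the triple bond C4-C9 becomes a double bond. Each product is a five-membered ring of C8, N5, N3, C9 and C4, with a double bond between N5 and N3 and another between C9 and C4. C8 is now a saturated ring carbon bearing a hydrogen and the varied group, and the cyclopropyl ring stays on C4.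

The zero of both barriers is the separated molecules; all barriers here come from one level, B3LYP-D3(BJ)/def2-SVP, in the gas phase; no structure is optimised anew for the other kind of energy: geometries and harmonic frequencies are those of B3LYP-D3(BJ)/def2-SVP; which barrier is the lower is said only for gaps over 1.0 kcal/mol; the free energies are for 298.15 K, each molecule taken as an ideal gas at 1 atm; at the saddle point the two molecules move as one: of two molecules' translation and rotation only one molecule's is left, and the free energy counts that loss where the electronic energy does not. For the phenyl member the barrier in electronic energy is 13.3 kcal/mol, for the dimethylcarbamoyl member it is 15.5 kcal/mol: the two lie 2.2 kcal/mol apart, and the phenyl member has the lower barrier. In free energy the barrier is 26.6 kcal/mol for the phenyl member and 29.2 kcal/mol for the dimethylcarbamoyl member; the gap is 2.6 kcal/mol, and the lower barrier is the phenyl member's. The barriers move by +13.3 kcal/mol for the phenyl member and by +13.7 kcal/mol for the dimethylcarbamoyl member between electronic energy and free energy; with its sign, as the dimethylcarbamoyl member's barrier less the phenyl member's, the gap reads +2.2 kcal/mol and then +2.6 kcal/mol: a move of 0.4 kcal/mol. Over 327 counted pairs, made of 313 reactions of this class, the same change of the kind of energy moves a barrier by 12.8 kcal/mol in the median and a pair's gap by 0.6 kcal/mol, sizes without sign; eight of ten gaps move by 1.1 kcal/mol or less; 226 of the pairs have a gap that is called in electronic energy: in free energy the order is kept in 196 of these, turned round in none and too close to call in 30; the count holds this pair too. For a further pair of this class, the gap in electronic energy stands for the gap in free energy, give or take 1.1 kcal/mol in eight cases of ten; a barrier by itself moves by 12.8 kcal/mol in the median, at least twice as far as a gap (0.6 kcal/mol); none of these numbers says how accurate the harmonic treatment is. Worked on this pair: a move of 0.4 kcal/mol, within the 1.1 kcal/mol that eight of ten keep; the pair's order holds: the phenyl member has the lower barrier in electronic energy and in free energy.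

How often such an estimate holds was counted on some computed cases of the class; for further cases it may hold less often.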